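The forecaster saw the drawn structures, the list of changing bonds, the level and the medium. It saw no energy, no length and no bond order. The reactant is `N[CH:7]1[C:4](=O)[C:2]2(N)[CH2:5][C:3]12O` and the product is `N/[CH:7]=[C:3](/O)[C:4](=O)[C:2](N)=[CH2:5]`.

What do the drawings alone say? In the reactant a four-membered ring of C7, C4, C2 and C3 shares an edge with a three-membered ring of C2, C5 and C3. C4 is the ketone carbon. C2 and C7 each bear an amino group, and C3 bears the hydroxyl group. In the product both rings are gone. C3-C2 breaks, C3-C5 breaks and C4-C7 breaks, while C4-C3 forms. C3-C7 rises to a double bond, and C2-C5 rises to a double bond as well.

How did the forecast reach its barrier? The forecaster pictured C3 as a carbene-like centre once the three-membered ring opens, and it pictured the acyl carbon C4 sliding from C7 over to it. The forecaster reasoned that breaking three bonds against one new bond demands reorganisation before any stabilisation arrives. It thought that the amino groups and the opening of both small rings would soften this cost.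

How did it reach the geometry? The forecaster expected the ring bonds to be largely broken at the saddle point, with the acyl shift expected to stand midway. Both C4-C3 and C4-C7 should then be stretched, partial bonds. The forecaster judged that bond breaking would outweigh a partly made new bond, so the geometry was expected to lie between the extremes.

Where does the new bond stand at the saddle point? The optimised structure has C4-C3 measuring 1.54 Å at the transition state. The forecast of 2.05 Å for C4-C3 came out 0.51 Å too long.

What of the bond that the acyl carbon gives up? In the reactant the calculation finds C4-C7 measuring 1.56 Å at the reactant end of the path, and on top of the path it has C4-C7 measuring 1.58 Å at the transition state. For this distance, the forecast of 1.85 Å for C4-C7 came out 0.27 Å too long.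

How open is the three-membered ring? The same structure shows C3-C2 measuring 2.17 Å and C3-C5 measuring 2.48 Å. It carries a single imaginary frequency of 241i cm-1, and of the stretching of the four forming and breaking bonds in the imaginary mode, C3-C5 makes up 83%.

How far has each bond come? Here bond orders are Wiberg bond orders in the IAO basis and charges are IAO charges, at B3LYP-D3(BJ)/def2-SVP. By that count C4-C3 has made 70% of its change in bond order at the transition state, whereas C4-C7 has made 13% of its change in bond order. For the ring bonds, C3-C2 has made 81% of its change in bond order and C3-C5 has made 75% of its change in bond order. On average the four forming and breaking bonds stand at 60% of their change in bond order. On the place of the saddle point along the path, the blind forecast that the transition state would be central holds: this is a central transition state.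

How high is the climb? A word on conventions: energies are given in electronic energy at M06-2X/def2-TZVP//B3LYP-D3(BJ)/def2-SVP in the gas phase, unless something else is named, and a barrier is counted from the minimum at the reactant end of the path. The two ends of the path are linked by a reaction energy in electronic energy between the minima at the two ends of the path at M06-2X/def2-TZVP//B3LYP-D3(BJ)/def2-SVP in the gas phase that comes to -20.0 kcal/mol. Between them the calculation places a barrier of 75.5 kcal/mol in electronic energy above the minimum at the reactant end of the path at M06-2X/def2-TZVP//B3LYP-D3(BJ)/def2-SVP in the gas phase. Against that number, the blind forecast of 38.0 kcal/mol for the barrier in electronic energy above the minimum at the reactant end of the path at M06-2X/def2-TZVP//B3LYP-D3(BJ)/def2-SVP in the gas phase came out 37.5 kcal/mol too low.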